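As drawn in `C1OC[CH2:8][CH2:3][O:4]1>>C(OC[CH3:8])[O+:4]=[CH-:3]`, both reacting carbons, C3 and C8, are methylene groups of one saturated ring, and they are bonded to each other. C3 carries the ring oxygen O4 and two hydrogens, one of them H3, while C8 carries two hydrogens and a further methylene carbon.

The steps of its class are taken from two public data sets and computed anew: those in which the same pattern of bonds between the same elements forms, breaks and changes in order.

The reactant `[CH2:8]1COC[O:4][CH2:3]1` is a six-membered ring of four carbons and two oxygens, and it bears no substituent, no double bond and no formal charge. O4 has two carbon neighbours: C3, and a methylene carbon that stands between the two ring oxygens. The second ring oxygen is bonded to that carbon and to the further methylene group on C8, and this closes the ring.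

Every bond change of the step but one touches C3. H3 passes from C3 to C8: C3-H3 breaks and C8-H3 forms. C8-C3 breaks in the same step, and this opens the ring. C3-O4 rises to a double bond. At the saddle point three of the four named atoms, C8, C3 and H3, form a ring, and C3-O4 lies outside it.

The product `[CH-:3]=[O+:4]COC[CH3:8]` is an open chain. New in it are a methyl group at C8, which completes an ethyl group on the second oxygen, and a terminal C3-O4 double bond. O4 now bears a formal positive charge, and C3 bears one hydrogen and a formal negative charge.

On geometries from B3LYP-D3(BJ)/def2-SVP throughout: electronic energies in the gas phase, with barriers from the minimum at the reactant end of the path. This step's barrier reads 91.2 kcal/mol at M06-2X/def2-TZVP and 90.4 kcal/mol at ωB97M-V/def2-TZVP, a move by -0.8 kcal/mol. The 223 steps of its class computed alike show -0.8 kcal/mol in the median for that change, eight of ten between -2.2 kcal/mol and -0.2 kcal/mol: this step lies inside that span. Add the class's median to a barrier at M06-2X/def2-TZVP: in eight of ten or more of these steps the sum lay within 1.4 kcal/mol of the barrier at ωB97M-V/def2-TZVP; on a next step of the class allow for as much. For this step too the sum came within the allowance: 90.4 kcal/mol, 0.0 kcal/mol from its barrier at ωB97M-V/def2-TZVP; with nothing added the two barriers lie 0.8 kcal/mol apart; this step is one of the 223 steps counted.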